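Two imine groups and an amino group sit at the reacting atoms, and a vinyl group stands on the carbon that bears the amino group: `[NH:7]=[CH2:4].[H]/N=[CH:3]\[CH:2](C=C)[NH2:1]>>[H]/[N:1]=[CH:2]\C=C.[H]/N=[CH:3]\[CH2:4][NH2:7]`.

In this step, as in every member of its class, a carbon-carbon bond forms, a hydrogen-nitrogen bond forms, a carbon-carbon bond breaks, a hydrogen-nitrogen bond breaks, a carbon-nitrogen single bond becomes a double bond and a carbon-nitrogen double bond becomes a single bond; the members are steps that start from two molecules, all from a public data set and recomputed here.

Membership goes by the changing bonds and by which of them share an atom, not by what else the molecules bear; the largest member has 10 non-hydrogen atoms.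

What does each molecule bring to the step? In `[NH:7]=[CH2:4]`, C4 carries two hydrogens and a double bond to N7, and N7 carries one hydrogen. In `[H]/N=[CH:3]\[CH:2](C=C)[NH2:1]`, C2 carries one hydrogen, the vinyl group, the amino nitrogen N1 and the imine carbon C3. N1 carries H1 and another hydrogen. C3 carries one hydrogen and a double bond to a nitrogen that bears one hydrogen.

Which bonds change between these atoms? C4-C3 forms and C3-C2 breaks. H1-N1 breaks and N7-H1 forms. C2-N1 rises to a double bond, and C4-N7 drops to a single bond. At the saddle point, C4, C3, C2, N1, H1 and N7 form a ring of six atoms.

What is new in the products? In `[H]/[N:1]=[CH:2]\C=C`, N1 bears one hydrogen and a double bond to C2, and C2 bears one hydrogen and the vinyl group. In `[H]/N=[CH:3]\[CH2:4][NH2:7]`, C4 bears two hydrogens between C3 and N7, and N7 bears the former H1 and another hydrogen.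

B3LYP-D3(BJ)/def2-SVP for energies, geometries and harmonic frequencies alike, ideal gases at 298.15 K and 1 atm each; in this class two molecules meet at the saddle point, and barriers count from the separated molecules.

Three terms lead from the electronic barrier to the free energy of activation: zero-point energy, thermal enthalpy, and minus the temperature times the entropy, each as a change.

This step's barrier: 43.6 kcal/mol in electronic energy, 54.1 kcal/mol in free energy; the correction is +10.5 kcal/mol.

The entropy term alone comes to +12.4 kcal/mol: at the saddle point two molecules move as one unit, and free motion has turned into vibration.

Among 91 steps of this class the correction runs from +8.4 kcal/mol to +11.7 kcal/mol in four cases of five, with +10.5 kcal/mol as its median; the step told here lies inside that range.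

The rule to carry over: electronic barrier plus 10.5 kcal/mol gives the barrier in free energy, within 2.1 kcal/mol for at least four in five counted steps.

Applied here the rule yields 54.1 kcal/mol, the calculation 54.1 kcal/mol; that leaves 0.0 kcal/mol, which is inside the margin. On the same geometries the more reliable ωB97M-V/def2-TZVP gives this step an electronic barrier of 57.1 kcal/mol.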